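A blind forecast of this step had the drawn structures, the list of bonds that change, the level and the medium to go on; it had no number of the calculation, neither an energy nor a length nor a charge. The reaction as drawn is `O[CH3:7].C[N:3](N)[C:9]#N>>C[NH:3]N.N#[C:9][CH2:7]O`. Partner A is `[CH3:7]O`, which bears H7 and C7, and partner B is `C[N:3](N)[C:9]#N`, which bears N3 and C9. C7 carries the hydroxyl group and three hydrogens, H7 among them. N3 carries a methyl group, an amino group and, through C9, the cyano group. C7-H7 and N3-C9 break, while C9-C7 and N3-H7 form, so the cyano group passes from N3 to C7 and H7 passes from C7 to N3. At the transition state the reacting atoms form a ring of four atoms.

From these structures the forecaster pictured a concerted exchange of four centres. The forecaster reasoned that a transfer through such a four-membered ring would be intrinsically costly. It reasoned that the hydrogen would have to pass sideways between two centres. The linear cyano carbon would have to bend its substituents and accept a new partner at a geometry far from its preferred one. The forecaster thought that the hydroxyl group on C7 would lend a little help as H7 departed. It thought that the methyl and amino groups would make N3 a reasonable proton acceptor. To the forecaster nothing here would resemble a low-energy cyclic pathway. The forecaster concluded that the barrier would stand near the high end for four-centre exchanges of hydrogen and groups.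

For the saddle point the forecaster expected the hydrogen transfer to be well advanced, with C7-H7 stretched and the new bond from N3 to H7 comparably formed. The forecaster reasoned that carbon-carbon bond formation would lag behind hydrogen motion, so C9-C7 should stay much longer than a normal single bond. The forecaster assumed that bond breaking and bond forming would stand at about the same stage. It concluded that the transition state would be central.

In the calculation the path runs in one stage. How high is the climb? All energies share one convention: the level is ωB97M-V/def2-TZVP//B3LYP-D3(BJ)/def2-SVP in the gas phase and the energies are given in electronic energy, unless something else is named; a barrier is counted from the complex of the two partners. With the saddle point and the minima on both sides kept as optimised at B3LYP-D3(BJ)/def2-SVP, the barrier in electronic energy above the complex of the two partners in the gas phase comes to 87.7 kcal/mol at B3LYP-D3(BJ)/def2-SVP, 88.8 kcal/mol at M06-2X/def2-TZVP and 88.5 kcal/mol at ωB97M-V/def2-TZVP. The blind forecast of 58.0 kcal/mol for the barrier in electronic energy above the complex of the two partners at ωB97M-V/def2-TZVP//B3LYP-D3(BJ)/def2-SVP in the gas phase came out 30.5 kcal/mol too low. The step as a whole carries a reaction energy in electronic energy between the minima at the two ends of the path at ωB97M-V/def2-TZVP//B3LYP-D3(BJ)/def2-SVP in the gas phase that comes to -6.8 kcal/mol.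

What goes into the climb can be read from the partners one at a time. Each must take on the shape it has at the saddle point. That reshaping costs 45.4 kcal/mol of electronic energy to distort partner A into its transition-state shape at B3LYP-D3(BJ)/def2-SVP in the gas phase and 25.2 kcal/mol of electronic energy to distort partner B into its transition-state shape at B3LYP-D3(BJ)/def2-SVP in the gas phase. Between the two reshaped partners the calculation places an electronic interaction energy of 10.2 kcal/mol between the two distorted partners at the transition state at B3LYP-D3(BJ)/def2-SVP in the gas phase. The orbitals offer a second view of the pair. For partner A the frontier levels are the HOMO of partner A at -7.3 eV at B3LYP-D3(BJ)/def2-SVP and the LUMO of partner A at 1.4 eV at B3LYP-D3(BJ)/def2-SVP. For partner B they are the HOMO of partner B at -6.8 eV at B3LYP-D3(BJ)/def2-SVP and the LUMO of partner B at 0.5 eV at B3LYP-D3(BJ)/def2-SVP. Of the two possible pairings, the gap from the HOMO of partner B to the LUMO of partner A at B3LYP-D3(BJ)/def2-SVP, 8.2 eV, is larger than the gap from the HOMO of partner A to the LUMO of partner B at B3LYP-D3(BJ)/def2-SVP, 7.8 eV.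

For the atoms and bonds that come next, by bond order is meant the Wiberg bond order in the IAO basis, by charge the IAO charge, at B3LYP-D3(BJ)/def2-SVP. Charge does move between the partners: partner A has given up 0.10 e of charge at the transition state, and partner B has taken up 0.10 e of charge at the transition state. The migrating hydrogen shows 0.10 e on H7 at the reactant end of the path and 0.29 e on H7 at the transition state. The cyano carbon shows 0.23 e on C9 at the reactant end of the path and 0.13 e on C9 at the transition state.

The geometry of the ring can now be taken bond by bond. Partner A's carbon-hydrogen bond shows C7-H7 measuring 1.11 Å at the reactant end of the path and then C7-H7 measuring 1.50 Å at the transition state. The forecast of 1.35 Å for C7-H7 came out 0.15 Å too short. For the new carbon-carbon bond, the optimised structures have C9-C7 measuring 1.48 Å at the product end of the path and C9-C7 measuring 1.96 Å at the transition state. The forecast of 2.10 Å for C9-C7 came out 0.14 Å too long, which counts as a hit. At the nitrogen the saddle point has N3-H7 measuring 1.30 Å and N3-C9 measuring 1.46 Å. The ends of the path give N3-H7 measuring 1.02 Å at the product end of the path and N3-C9 measuring 1.33 Å at the reactant end of the path.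

Lengths alone leave open how far each bond has come, and the bond orders address that. The bond order of C9-C7 at the transition state, 0.43, and that of N3-H7, 0.43, are about the same, and the bond order of N3-C9 at the transition state, 0.89, is larger than that of C7-H7, 0.28. Expressed as progress, C7-H7 has covered 71% of the way to its product bond order at the transition state, and N3-C9 has covered 26% of the way to its product bond order. Likewise C9-C7 has covered 42% of the way to its product bond order, and N3-H7 has covered 47% of the way to its product bond order. Over the whole path, along the path N3-C9 lags behind C7-H7, and along the path C7-H7 and N3-H7 change together. The four changes combine into a synchronicity of 0.82 at the transition state. On average the four forming and breaking bonds stand at 46% of their change in bond order at the transition state. That leaves the look of the saddle point as a whole. The blind forecast that the transition state would be central holds: this is a central transition state.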